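Step to keep straight: `CO/[CH:8]=[CH:3]/[CH:4]=[CH2:2].CC[C:1]#[C:9]C(=O)C(F)(F)F>>CC[C:1]1=[C:9](C(=O)C(F)(F)F)[C@@H:8](OC)[CH:3]=[CH:4][CH2:2]1`.

Two bonds have to be made, C2-C1 and C8-C9. No bond is drawn as breaking outright, yet the bonding inside both partners has to shift. In the four-carbon chain of `[CH2:2]=[CH:4]/[CH:3]=[CH:8]/OC`, C2-C4 drops to a single bond, C3-C8 drops to a single bond and C4-C3 rises to a double bond. In `CC[C:1]#[C:9]C(=O)C(F)(F)F`, C1-C9 is drawn as a triple bond on the left and as a double bond on the right.

Now read the ends off the drawing. C2 is the methylene end of the chain, and C8 is the end that carries the methoxy group. C1 carries the ethyl group, and C9 carries the trifluoromethyl ketone group. C2 joins C1 and C8 joins C9, so the product holds a ring of six carbons, with double bonds at C1-C9 and C4-C3. C8 ends up as a stereocentre that still bears its methoxy group.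

Open questions for later me. How high is the saddle point between these partners and that ring? What happens to that height when the level of theory changes on the same structures? Where does the step end up in energy?

The step drawn here, read from left to right, is a Diels-Alder reaction with an alkyne as the dienophile.

Turning an acyl group about its bond to the alkyne carbon can give more than one saddle point, and only one of them is given here, so its barrier is not shown to be the lowest; a check of eight reactions of amide, aldehyde, trifluoromethyl ketone and diester alkynes (b3lyp-d3bj with def2-svp, up to five starts each) found two to four, the two lowest about the same in height on six, close on two.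

Now the height. Energies are given in electronic energy at ωB97M-V/def2-TZVP//B3LYP-D3(BJ)/def2-SVP in the gas phase and a barrier is counted from the separated molecules, unless something else is named. The calculation finds a barrier of 13.8 kcal/mol above the separated molecules, in electronic energy at ωB97M-V/def2-TZVP//B3LYP-D3(BJ)/def2-SVP in the gas phase.

Next, the level of theory. Note to self: everything in this paragraph is the same saddle point, quoted in different ways. Level after level on the same structures (the saddle point and the minima on both sides, from B3LYP-D3(BJ)/def2-SVP), the barrier in electronic energy above the separated molecules in the gas phase reads 5.6 kcal/mol at B3LYP-D3(BJ)/def2-SVP, 9.9 kcal/mol at B3LYP-D3(BJ)/def2-TZVP, 9.8 kcal/mol at M06-2X/6-31G(d), 8.4 kcal/mol at PBE0-D3(BJ)/def2-TZVP and 13.8 kcal/mol at ωB97M-V/def2-TZVP. Each comparison below starts from the level of the geometry itself. For the first pairing, from B3LYP-D3(BJ)/def2-SVP to B3LYP-D3(BJ)/def2-TZVP//B3LYP-D3(BJ)/def2-SVP the barrier, counted from the separated molecules, rises by 4.3 kcal/mol; both barriers are in electronic energy in the gas phase. In the second pairing, from B3LYP-D3(BJ)/def2-SVP to M06-2X/6-31G(d)//B3LYP-D3(BJ)/def2-SVP the barrier, counted from the separated molecules, rises by 4.2 kcal/mol; both barriers are in electronic energy in the gas phase. And for the third, from B3LYP-D3(BJ)/def2-SVP to PBE0-D3(BJ)/def2-TZVP//B3LYP-D3(BJ)/def2-SVP the barrier, counted from the separated molecules, rises by 2.8 kcal/mol; both barriers are in electronic energy in the gas phase.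

Last question: where the step leads. The geometry level shows a -50.2 kcal/mol reaction energy between the minima at the two ends of the path, in electronic energy at B3LYP-D3(BJ)/def2-SVP in the gas phase. The step has a -52.6 kcal/mol reaction energy between the minima at the two ends of the path, in electronic energy at ωB97M-V/def2-TZVP//B3LYP-D3(BJ)/def2-SVP in the gas phase.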